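How high is the barrier in this step, and how close did a forecast made from the structures alone come?

Good question, and the fair place to start is with what the forecaster had in front of it. It saw the structures, the bonds that change, the level, the medium and what was asked; it saw no number of the calculation. Here is the step as drawn: `C/[C:6](C1CC1)=[S+:2]\[O-:4].COC(=O)[CH:1]=[CH2:8]>>COC(=O)[C@@H:1]1[O:4][S:2][C@:6](C)(C2CC2)[CH2:8]1`. The step drawn here, read from left to right, is a 1,3-dipolar cycloaddition of a sulfine (a thiocarbonyl oxide) to an alkene. Partner A is `C/[C:6](=[S+:2]\[O-:4])C1CC1`, which bears S2, O4 and C6, and partner B is `[CH2:8]=[CH:1]C(=O)OC`, which bears C1 and C8.

Read the drawing with me. Two bonds form, C6-C8 and O4-C1. C6-S2 and C8-C1 each drop to a single bond. The product holds a five-membered ring of C1, O4, S2, C6 and C8. The ester group stands on C1, and C6 bears a methyl and a cyclopropyl group.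

Now follow the forecaster. The forecaster reasoned that the ester group would polarise the double bond. It expected C8 to be the electron-poor end and C1 to be the carbon where negative charge is best stabilised. In the forecaster's view the nucleophilic character of the sulfine would be concentrated on C6. The forecaster concluded that C6 should reach for C8 with O4 trailing toward C1. C6-C8 should then be the shorter of the two forming bonds at the transition state. It also expected the methyl and cyclopropyl groups to keep that bond from being very advanced. The forecaster reasoned that a moderately hindered dipole and a weakly activated alkene would fix the barrier above the weakly bound complex. The forecaster pictured both bonds partly formed at the transition state, and it concluded that this point would be central.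

Now for the calculation, one item at a time. The optimised saddle point has a single imaginary frequency of 365i cm-1, and the path runs in one stage. Take the carbon-carbon contact there. The optimised structure has a C6-C8 distance of 2.10 Å at the transition state; the forecast of 2.25 Å for C6-C8 is 0.15 Å longer than the calculated value and counts as a hit. On the oxygen side stands an O4-C1 distance of 2.27 Å; the forecast of 2.45 Å for O4-C1 is 0.18 Å longer than the calculated value. For scale, the closed ring has a C6-C8 distance of 1.55 Å at the product end of the path and an O4-C1 distance of 1.41 Å.

Lengths are one measure, and bond orders are another. By bond order is meant the Wiberg bond order in the IAO basis, by charge the IAO charge, at B3LYP-D3(BJ)/def2-SVP. The two forming bonds carry a C6-C8 bond order of 0.46 at the transition state and an O4-C1 bond order of 0.25. The bonds of the partners stand at a C6-S2 bond order of 1.20, a C8-C1 bond order of 1.46 and an S2-O4 bond order of 1.17. C6-C8 stands at 47% of its change in bond order, and O4-C1 stands at 26% of its change in bond order. On average the two forming bonds stand at 36% of their change in bond order. The blind forecast that the transition state would be central does not hold: this is an early transition state.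

On the sequence of the two bonds, along the path C6-C8 changes before O4-C1, with a synchronicity of 0.72 at the transition state. The motion at the saddle point tells the same two bonds apart: C6-C8 makes up 66% of the stretching of the two forming bonds in the imaginary mode, and O4-C1 makes up 34% of the stretching of the two forming bonds in the imaginary mode.

That leaves the energy. Unless something else is named, an energy here is an electronic energy at ωB97M-V/def2-TZVP on geometries from B3LYP-D3(BJ)/def2-SVP in the gas phase, and a barrier is counted from the complex of the two partners. Between the two ends of the path the calculation has a -22.7 kcal/mol reaction energy in electronic energy between the minima at the two ends of the path at ωB97M-V/def2-TZVP//B3LYP-D3(BJ)/def2-SVP in the gas phase. Bending the two molecules into their saddle-point shapes has its price: the electronic distortion energy of partner A at B3LYP-D3(BJ)/def2-SVP in the gas phase, 21.0 kcal/mol, is larger than that of partner B, 8.4 kcal/mol. Set against that price stands an electronic interaction energy of -22.0 kcal/mol between the two distorted partners at the transition state at B3LYP-D3(BJ)/def2-SVP in the gas phase.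

Now to the barrier itself. With the saddle point and the minima on both sides kept as optimised at B3LYP-D3(BJ)/def2-SVP, the barrier in electronic energy above the complex of the two partners in the gas phase comes to 18.9 kcal/mol at B3LYP-D3(BJ)/def2-SVP, 24.3 kcal/mol at B3LYP-D3(BJ)/def2-TZVP, 21.3 kcal/mol at M06-2X/6-311+G(d,p), 28.7 kcal/mol at ωB97X-D/def2-TZVP and 26.0 kcal/mol at ωB97M-V/def2-TZVP. The blind forecast of 17.5 kcal/mol for the barrier in electronic energy above the complex of the two partners at ωB97M-V/def2-TZVP//B3LYP-D3(BJ)/def2-SVP in the gas phase lies 8.5 kcal/mol under the calculated value.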